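Bonds to make and break, by atom label, on this drawing: `C[C:1](=[CH2:7])[C:6](c1ccoc1)=[N+:9]=[N-:2]>>C[C:1]1=[C:6](c2ccoc2)[N:9]=[N:2][CH2:7]1`. As drawn, from left to right, this step is a 1,5-electrocyclisation of a vinyldiazo compound to a 3H-pyrazole. C7-N2 forms, and no bond breaks as drawn. C1-C6 rises to a double bond, and C7-C1 and C6-N9 drop to single bonds. In the reactant, C7 is a terminal methylene carbon, and C1 carries a methyl group. C6 carries two groups: a furan ring, bonded through the ring carbon next but one to the oxygen, and the diazo group. In the diazo group, N9 stands on C6 with a formal positive charge, and N2 is the end atom with a formal negative charge. The two atoms that meet are therefore the two ends of the chain: N2 at one end and C7 at the other. The product carries no formal charges. Its five-membered ring runs C1, C6, N9, N2, C7, with a double bond between N9 and N2. The structures are the gas-phase ones throughout, and a solvent model is laid on them in single-point calculations; every barrier here is an electronic energy at B3LYP-D3(BJ)/def2-SVP; each barrier stands above the reactant at its lowest located minimum. For this step a barrier of 22.1 kcal/mol in a conductor-like polarizable continuum model of acetonitrile stands beside one of 21.6 kcal/mol in the SMD (solvation model based on density) continuum model of acetonitrile; the shift with the change of model is -0.5 kcal/mol. Among the steps counted for the class, 97 in all, this change of model moves the barrier by -0.6 kcal/mol in the median; -0.7 kcal/mol to -0.3 kcal/mol covers eight of ten steps; this step, itself counted, lies within that span. Should a further step of the class come up, take 0.6 kcal/mol off its barrier in the conductor-like model of acetonitrile to estimate the one in the SMD model of acetonitrile; the margin on that is 0.3 kcal/mol, the span's greatest distance from the median; that margin is on the change of model alone. Carried out on this step, the rule gives 22.1 kcal/mol less 0.6 kcal/mol, that is 21.5 kcal/mol, while the SMD model of acetonitrile gives 21.6 kcal/mol, and that leaves 0.1 kcal/mol, inside the margin; with nothing taken off the gap would be 0.5 kcal/mol.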